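Student: If these two molecules exchange a nitrogen and a hydrogen in a single step, where along the way does each bond change, and how high is the hill?

Tutor: Start with what the drawings show. The amide `C[C:9](N)=[O:7]` has a carbonyl carbon, C9, that carries a methyl group, an amino group and the doubly bonded oxygen O7. The amine `C[NH:1][CH:3](C)[CH3:8]` has a nitrogen, N1, that carries a methyl group, one hydrogen and the carbon C3. C3 in turn holds two methyl groups, and one of them is C8 with the hydrogen H8. The whole step is `C[C:9](N)=[O:7].C[NH:1][CH:3](C)[CH3:8]>>C[CH:3]=[CH2:8].C[C:9](N)([OH:7])[NH:1]C`. Two bonds form and two break. N1-C9 forms and H8-O7 forms. C8-H8 breaks and C3-N1 breaks. C9-O7 drops to a single bond, and C3-C8 rises to a double bond, so propene leaves and C9 ends with four single bonds. The reacting atoms N1, C3, C8, H8, O7 and C9 close a ring of six atoms at the transition state.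

Somebody who saw only the structures made a forecast, and its reasoning is worth hearing. The forecaster reasoned that a strong bond from carbon to nitrogen and an unactivated bond from a methyl carbon to hydrogen both have to be given up. It reasoned that the amide carbonyl should be reluctant to accept a nitrogen, because its own amino group deactivates it. The forecaster thought that nothing in the two molecules offers real activation, so the climb was expected to be a costly one. The forecaster judged the product side to be higher in energy, so the transition state should come late. Within the hydrogen transfer, C8-H8 was expected to stretch before H8-O7 reaches its final length. The forecaster expected one continuous change of the bonds, with no hidden resting place.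

Now walk the path. Two conventions are needed: by bond order is meant the Wiberg bond order in the IAO basis, and energies are given in electronic energy at B3LYP-D3(BJ)/def2-SVP in the gas phase, unless something else is named, and a barrier is counted from the complex of the two partners. The place to stop is the top, where all four bonds that form or break can be inspected at once: at 64% of the stretch of the path in which the bonds change the electronic energy at B3LYP-D3(BJ)/def2-SVP in the gas phase is 63.5 kcal/mol above the complex of the two partners, with N1-C9 at 1.56 Å (bond order 0.82), H8-O7 at 1.14 Å (0.51), C8-H8 at 1.51 Å (0.37), C3-N1 at 1.79 Å (0.63). Where does the transition state lie? The transition state comes at 64% of the stretch of the path in which the bonds change. On its position, the blind forecast that the transition state would be late holds: judged by how far the bond changes have come, the transition state is late.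

How tall is it? The calculation finds a barrier in electronic energy above the complex of the two partners at B3LYP-D3(BJ)/def2-SVP in the gas phase that comes to 63.5 kcal/mol. A single-point energy on the same geometry yields a barrier in electronic energy above the complex of the two partners at ωB97M-V/def2-TZVP//B3LYP-D3(BJ)/def2-SVP in the gas phase that comes to 62.3 kcal/mol. As to the height, the blind forecast of 58.0 kcal/mol for the barrier in electronic energy above the complex of the two partners at B3LYP-D3(BJ)/def2-SVP in the gas phase came out 5.5 kcal/mol too low.

Which bond moves when? For the new bond to nitrogen and the hydrogen's arrival on oxygen, along the path N1-C9 changes before H8-O7. Between the two bonds of N1, along the path C3-N1 lags behind N1-C9. Turning to the hydrogen's two bonds, the blind forecast that C8-H8 would change before H8-O7 along the path does not hold: along the path C8-H8 and H8-O7 change together.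

Next look at the far end, where propene and the tetrahedral adduct are about to part: at 99% of the stretch of the path in which the bonds change the electronic energy at B3LYP-D3(BJ)/def2-SVP in the gas phase is 43.1 kcal/mol above the complex of the two partners, with N1-C9 at 1.47 Å (bond order 0.95), H8-O7 at 0.98 Å (0.80), C8-H8 at 1.96 Å (0.06), C3-N1 at 2.33 Å (0.10). The blind forecast that the path would run in one stage holds: along the path the bonds change in one stage.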